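Notes on this one, starting from the structures in `N#Cc1cc[nH:4]c(=[S:6])c1.[OH2:9]>>N#Cc1cc[n:4]c([SH:6])c1.[OH2:9]`. N4 is a ring atom of a six-membered ring and carries H4. The ring carbon next to N4 carries S6, drawn as a double-bonded sulfur. The cyano group sits on a ring carbon bonded to neither N4 nor the carbon bearing S6, so it stays one atom removed from everything that happens here. On the other molecule, O9 carries H9 and a second hydrogen, and that second hydrogen has no label and no part in the change. Partner A is `N#Cc1cc[nH:4]c(=[S:6])c1`, which bears N4, H4 and S6, and partner B is `[OH2:9]`, which bears H9 and O9.

The step drawn here, read from left to right, is a tautomerisation by a 1,3-proton shift over one relay molecule.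

Compare the two sides of the arrow. Two bonds break, H4-N4 and O9-H9, and two form, H4-O9 and S6-H9. So H4 passes from N4 to O9, H9 passes from O9 to S6, and the water comes out as water again, with one hydrogen exchanged. On the right, N4 has no hydrogen and S6 is singly bonded and bears the former H9. Open questions: do the two hydrogens travel in one stage or in two, what do the four bonds look like at the saddle point, and which partner gives electrons?

The optimised saddle structure has H4-O9 at 1.06 Å and S6-H9 at 1.67 Å and H4-N4 at 1.56 Å and O9-H9 at 1.21 Å at the transition state. The breaking bonds start from H4-N4 measuring 1.04 Å at the reactant end of the path and O9-H9 measuring 0.98 Å. The forming bonds end at H4-O9 measuring 0.99 Å at the product end of the path and S6-H9 measuring 1.36 Å.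

Lengths of different bonds are hard to compare by eye, so bond orders help here. Bond orders are Wiberg bond orders in the IAO basis and charges are IAO charges, at B3LYP-D3(BJ)/ma-def2-SVP (with p functions on hydrogen). How far has each hydrogen's transfer come? H4-N4 stands at 80% of its change in bond order at the transition state, and H4-O9 stands at 78% of its change in bond order. For the other hydrogen, O9-H9 stands at 46% of its change in bond order, and S6-H9 stands at 47% of its change in bond order. The path runs in one stage. Along the path H4-O9 and H4-N4 change together. Where on the path does the saddle point lie? On average the four forming and breaking bonds stand at 63% of their change in bond order at the transition state, and the transition state is late.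

Now the electrons. Partner B has given up 0.05 e of charge at the transition state, and partner A has taken up 0.05 e of charge at the transition state. On the orbital side, the gap from the HOMO of partner B to the LUMO of partner A at B3LYP-D3(BJ)/ma-def2-SVP (with p functions on hydrogen), 6.0 eV, is smaller than the gap from the HOMO of partner A to the LUMO of partner B at B3LYP-D3(BJ)/ma-def2-SVP (with p functions on hydrogen), 7.5 eV.

How high is the step? Barriers are counted from the complex of the two partners; unless something else is named they are given in electronic energy, in a conductor-like polarizable continuum model of water, at ωB97M-V/def2-TZVP//B3LYP-D3(BJ)/ma-def2-SVP (with p functions on hydrogen); the geometries were optimised in that medium too. The calculation gives a barrier of 17.2 kcal/mol above the complex of the two partners, in electronic energy at ωB97M-V/def2-TZVP//B3LYP-D3(BJ)/ma-def2-SVP (with p functions on hydrogen) in a conductor-like polarizable continuum model of water.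

What does it cost to bend each partner into shape? The 56.5 kcal/mol of electronic energy to distort partner A, the 21.5 kcal/mol of electronic energy to distort partner B and the electronic interaction energy of -67.3 kcal/mol between them add up to the barrier of 10.7 kcal/mol in electronic energy above the separated molecules at B3LYP-D3(BJ)/ma-def2-SVP (with p functions on hydrogen) in a conductor-like polarizable continuum model of water.

Where does the step end? It closes with a 6.9 kcal/mol reaction energy between the minima at the two ends of the path, in electronic energy at ωB97M-V/def2-TZVP//B3LYP-D3(BJ)/ma-def2-SVP (with p functions on hydrogen) in a conductor-like polarizable continuum model of water.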